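Let us read the drawing before anything else. The reactant is `[H]/N=[C:4](\[C:5](C)=[CH2:7])[C:6](C)(C)[NH2:1]`. N1 is an amino nitrogen that carries H1 and sits on C6, and C6 also bears two methyl groups. C6 is bonded to C4, the imine carbon. C4 is bonded to C5, which carries one methyl group and the methylene end C7. On the other side of the arrow we have `C[C:5]([CH3:7])=[C:4]=N` and `C[C:6](C)=[NH:1]`.

Which bonds have to change? C7-H1 forms. N1-H1 breaks, and C6-C4 breaks. C6-N1 rises to a double bond, C5-C4 rises to a double bond, and C7-C5 drops to a single bond. The reacting atoms H1, N1, C6, C4, C5 and C7 form a ring of six atoms at the transition state.

What would one say from the structures alone? The forecaster reasoned that the amine is a poor donor of its hydrogen, which it thought should make the barrier higher. It reasoned that the lone pair on N1 would push the cleavage of C6-C4, and that the two methyl groups on C6 should steady the charge developing there. The forecaster thought that C7 could take up the hydrogen as the conjugate position of the unsaturated imine. For the geometry, the forecaster pictured a late saddle point, so it expected H1 to sit nearer to C7 than to N1. It reasoned that a hydrogen in transit carries a reduced total bond order, so N1-H1 should be slightly further along than C7-H1.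

Bond orders (Wiberg, IAO basis) and IAO charges are ours, at B3LYP-D3(BJ)/def2-SVP on the geometries of the RGD1 data set. The saddle point and the energies are that set's own: electronic energies at B3LYP-D3/TZVP in the gas phase, each side as the set optimised it, each molecule on its own. The set assigned the saddle point to this reaction with a trained classifier, and it reports no path followed from it at a DFT level.

Now the hydrogen at the saddle point. The optimised structure has C7-H1 measuring 1.52 Å at the transition state and N1-H1 measuring 1.20 Å. On the carbon side: the forecast of 1.30 Å for C7-H1 came out 0.22 Å too short. The forecast of 1.40 Å for N1-H1 came out 0.20 Å too long. How far has each come in bond order? We find that C7-H1 has made 34% of its change in bond order, and N1-H1 has made 38% of its change in bond order. Setting these two side by side: the blind forecast that N1-H1 would be further along than C7-H1 at the transition state does not hold: at the transition state, N1-H1 and C7-H1 are about equally far along.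

The carbon-carbon bond is the next one to ask about. The calculation finds C6-C4 measuring 2.46 Å at the transition state, and C6-C4 has made 76% of its change in bond order. C6-C4 is further along than N1-H1 at the transition state, and at the transition state, C7-H1 is less advanced than C6-C4. Over the set, the three forming and breaking bonds have made 49% of their change in bond order on average at the transition state, and this is a central transition state.

How high is the climb? The data set has a barrier above the reactant that comes to 51.8 kcal/mol. As for that height, the blind forecast of 47.0 kcal/mol for the barrier came out 4.8 kcal/mol too low. The two sides compare with a reaction energy of 17.6 kcal/mol. For the way back we write down a 34.2 kcal/mol reverse barrier above the separate products.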